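How high is the barrier of this step, and how far does that number differ from one level of theory to another?

Let us start with the drawing: `CC(C)/[CH:7]=[S+:8]/[O-:3].CS[C:9](C)=[CH2:1]>>CS[C@:9]1(C)[O:3][S:8][C@@H:7](C(C)C)[CH2:1]1`. On the left, C7 carries an isopropyl group and one hydrogen and is doubly bonded to S8, which holds O3. On the alkene, C9 carries a methyl group and a methylthio group, and C1 is a methylene end. The step drawn here, read from left to right, is a 1,3-dipolar cycloaddition of a sulfine (a thiocarbonyl oxide) to an alkene. This sulfine has two forms, and this step starts from the one with the larger group on carbon across from the oxygen; its barrier and reaction energy count from that form alone.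

Back to the drawing. Two new bonds form, C7-C1 and O3-C9. C1-C9 drops to a single bond. C7-S8 drops to a single bond as well. In the product, a five-membered ring runs through C9, O3, S8, C7 and C1.

The calculation locates the saddle point, an endo arrangement in which the reacting atoms form a ring of five atoms, and the minima on both sides at B3LYP-D3(BJ)/def2-SVP in the gas phase. Every other level here is a single point on those structures. How high is the barrier at each level? What does the reaction energy come to? How far does each barrier lie from the one at the geometry's own level?

Energies are given in electronic energy at B3LYP-D3(BJ)/def2-SVP in the gas phase and a barrier is counted from the separated molecules, unless something else is named. The level of the geometry yields a 2.1 kcal/mol barrier in electronic energy above the separated molecules at B3LYP-D3(BJ)/def2-SVP in the gas phase. The single points begin with a 13.5 kcal/mol barrier in electronic energy above the separated molecules at B3LYP/6-31G(d)//B3LYP-D3(BJ)/def2-SVP in the gas phase. Another single point has a 10.1 kcal/mol barrier in electronic energy above the separated molecules at ωB97X-D/6-311+G(d,p)//B3LYP-D3(BJ)/def2-SVP in the gas phase. The next one brings a 15.7 kcal/mol barrier in electronic energy above the separated molecules at ωB97X-D/def2-TZVP//B3LYP-D3(BJ)/def2-SVP in the gas phase. The final single point gives a 13.7 kcal/mol barrier in electronic energy above the separated molecules at ωB97M-V/def2-TZVP//B3LYP-D3(BJ)/def2-SVP in the gas phase.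

Now the energy of the whole step, with the levels in the same order. The level of the geometry yields a reaction energy of -49.2 kcal/mol in electronic energy between the separate, relaxed molecules of the two sides at B3LYP-D3(BJ)/def2-SVP in the gas phase. The single points begin with a reaction energy of -37.7 kcal/mol in electronic energy between the separate, relaxed molecules of the two sides at B3LYP/6-31G(d)//B3LYP-D3(BJ)/def2-SVP in the gas phase. Another single point has a reaction energy of -46.0 kcal/mol in electronic energy between the separate, relaxed molecules of the two sides at ωB97X-D/6-311+G(d,p)//B3LYP-D3(BJ)/def2-SVP in the gas phase. The next one brings a reaction energy of -34.4 kcal/mol in electronic energy between the separate, relaxed molecules of the two sides at ωB97X-D/def2-TZVP//B3LYP-D3(BJ)/def2-SVP in the gas phase. The final single point gives a reaction energy of -39.4 kcal/mol in electronic energy between the separate, relaxed molecules of the two sides at ωB97M-V/def2-TZVP//B3LYP-D3(BJ)/def2-SVP in the gas phase.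

That leaves the question of how far each barrier lies from the one at the geometry's own level. Taking the single points in turn, from B3LYP-D3(BJ)/def2-SVP to B3LYP/6-31G(d)//B3LYP-D3(BJ)/def2-SVP the barrier, counted from the separated molecules, rises by 11.4 kcal/mol; both barriers are in electronic energy in the gas phase. Next, from B3LYP-D3(BJ)/def2-SVP to ωB97X-D/6-311+G(d,p)//B3LYP-D3(BJ)/def2-SVP the barrier, counted from the separated molecules, rises by 8.0 kcal/mol; both barriers are in electronic energy in the gas phase. Then, from B3LYP-D3(BJ)/def2-SVP to ωB97X-D/def2-TZVP//B3LYP-D3(BJ)/def2-SVP the barrier, counted from the separated molecules, rises by 13.6 kcal/mol; both barriers are in electronic energy in the gas phase. Finally, from B3LYP-D3(BJ)/def2-SVP to ωB97M-V/def2-TZVP//B3LYP-D3(BJ)/def2-SVP the barrier, counted from the separated molecules, rises by 11.6 kcal/mol; both barriers are in electronic energy in the gas phase. Endo and exo go by the alkene's methyl group here, and not by its thioether group.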